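The diazo compound `C[C:2](C)=[N+:5]=[N-:4]` carries two methyl groups on C2, and its chain ends in the terminal nitrogen N4. The alkyne `C[C:8]#[C:1]c1cccnc1` carries a methyl group on C8 and a pyridyl ring on C1. Two bonds form in either orientation, and each product holds a five-membered ring. Path 2 joins C2 to C1 and N4 to C8: `C[C:2](C)=[N+:5]=[N-:4].C[C:8]#[C:1]c1cccnc1>>C[C:2]1(C)[N:5]=[N:4][C:8](C)=[C:1]1c1cccnc1`. Path 1 joins C2 to C8 and N4 to C1: `C[C:2](C)=[N+:5]=[N-:4].C[C:8]#[C:1]c1cccnc1>>C[C:2]1(C)[N:5]=[N:4][C:1](c2cccnc2)=[C:8]1C`. The ring carbon C1 with its pyridyl group is bonded to C2 in the product of path 2 and to N4 in the product of path 1. In both products C2-N5 drops to a single bond, and the triple bond between C1 and C8 becomes a double bond.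

The forecaster reasoned that C2 would be the nucleophilic end of the dipole and that N4 would be the electrophilic end. It thought that the two methyl groups would enrich C2 further. The forecaster argued that the pyridyl ring would pull electron density out of the triple bond. It reasoned that the largest coefficient of the empty orbital would sit on the remote carbon C8. The forecaster inferred that C2 should attack C8 and that N4 should close onto C1. It also reasoned that path 2 would bring the dimethyl carbon C2 up against C1 and its ring, and that this contact would raise the energy. The forecaster expected that path 1 would have the lower barrier, and it guessed a size for the gap.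

Energies are given in electronic energy at ωB97M-V/def2-TZVP//B3LYP-D3(BJ)/def2-SVP in the gas phase and a barrier is counted from the separated molecules, unless something else is named. On the order of the two barriers, the blind forecast that path 1 would have the lower barrier does not hold: the barrier in electronic energy above the separated molecules at ωB97M-V/def2-TZVP//B3LYP-D3(BJ)/def2-SVP in the gas phase on path 1, 14.5 kcal/mol, is higher than that on path 2, 12.5 kcal/mol. The blind forecast of 2.5 kcal/mol for the gap by which path 1 would lie below the other, both barriers taken in electronic energy above the separated molecules at ωB97M-V/def2-TZVP//B3LYP-D3(BJ)/def2-SVP in the gas phase, came out 4.5 kcal/mol too large.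

At each transition state the reacting atoms form a ring of five atoms. For the progress of the new bonds, the bond orders are of Wiberg's kind, in the IAO basis, at B3LYP-D3(BJ)/def2-SVP. The saddle point of path 2 has C2-C1 at 2.35 Å and N4-C8 at 2.21 Å at the transition state of path 2. There, C2-C1 has made 25% of its change in bond order, and N4-C8 has made 27% of its change in bond order. At the transition state of path 2, N4-C8 and C2-C1 are about equally far along. Path 1 shows C2-C8 at 2.29 Å and N4-C1 at 2.36 Å at the transition state of path 1. In this structure, C2-C8 has made 28% of its change in bond order, and N4-C1 has made 20% of its change in bond order. The transition state is early in both paths.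

Returning to the energies, path 2 is favoured over path 1, of the paths computed. In numbers, the barrier in electronic energy above the separated molecules at ωB97M-V/def2-TZVP//B3LYP-D3(BJ)/def2-SVP in the gas phase of path 1 lies 2.0 kcal/mol above that of path 2. For the finished rings, the reaction energy in electronic energy between the separate, relaxed molecules of the two sides at ωB97M-V/def2-TZVP//B3LYP-D3(BJ)/def2-SVP in the gas phase on path 2, -58.5 kcal/mol, and that on path 1, -59.4 kcal/mol, are about the same. With the method used for the geometries, the barrier in electronic energy above the separated molecules at B3LYP-D3(BJ)/def2-SVP in the gas phase on path 1, 11.7 kcal/mol, is higher than that on path 2, 9.6 kcal/mol.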